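The first thought on seeing `c1c(NCc2[c:7](c(cc(c2)Cl)Cl)[O-:5])ccc2c1[nH]nn2.c1c(ccc(c1)F)[CH2:6][Br:3]>>[nH]1c2cc(NCc3cc(Cl)cc([c:7]3[O:5][CH2:6]c3ccc(F)cc3)Cl)ccc2nn1.[Br-:3]` would be that the anionic oxygen O5 should attack the benzylic carbon C6 and push out bromide. As drawn, the step is a substitution of halide by an aryloxide.

In the drawing, O5 stands on the ring carbon C7 and bears the formal negative charge of the substrate. C6 is the methylene carbon of the fluorobenzyl bromide, bonded to Br3 and to a ring that carries fluorine opposite it. Between the two sides, O5-C6 forms and C6-Br3 breaks, and the product side holds a bromide ion.

The forecaster reasoned that charge on the anion should spread into its ring. It thought the ortho and para chlorines would draw off further charge and reduce the reactivity of O5. The forecaster argued that the ring beside C6 should stabilize the charge-bearing transition state. It assumed the para fluorine would change little. The forecaster judged that the large substrate should add attraction to the electrophile. It concluded that the electronic energy of the saddle point should lie below the isolated molecules. The forecaster reasoned that joining two species into one would cost enough free energy to leave a positive barrier. The forecaster expected a stretched C6-Br3 bond at the transition state and a long O5-C6 bond, since benzylic centres should have loose transition states.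

Both geometries and energies were produced by OrbMol v2 (a neural network potential). Gas-phase free energy (298 K, 1 atm, low modes after Grimme) is meant, measured from the separated molecules, except where stated.

The computation shows a 16.7 kcal/mol barrier. The blind forecast of 9.0 kcal/mol for the barrier turned out 7.7 kcal/mol too low. For the step as a whole there stands a reaction energy of 13.8 kcal/mol, between the isolated, relaxed molecules of both sides. The path began from a single starting conformer.

Now the saddle point itself. GFN2-xTB gave charges and Wiberg bond orders. Its structure shows an O5-C6 bond order of 0.34 in the transition state and a C6-Br3 bond order of 0.41, along with an O5-C7 bond order of 1.28. The three atoms of the displacement stand with O5-C6-Br3 at 163° at the saddle.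

For the bond that breaks, the computed geometries have C6-Br3 measuring 1.98 Å in the path's first minimum, beside C6-Br3 measuring 2.57 Å in the transition state. The forecast of 2.37 Å for C6-Br3 proved 0.20 Å too short.

The new bond appears with O5-C6 at 1.44 Å at the path's end, beside O5-C6 measuring 2.00 Å in the transition state. The forecast of 2.02 Å for O5-C6 proved 0.02 Å too long. The potential was fitted to ωB97M-V/def2-TZVPD. In a polar solvent, which stabilises the halide ion, such an alkylation as a rule runs downhill; the uphill reaction energy holds for the gas phase.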